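Let us put on the board what the forecaster could see, and what not. It had the two structures, the list of bonds that change, the level and the medium; of the calculation itself it had nothing. The reactant is `[H]/N=C([C:7](O)=[O:8])/[CH:2]=[CH:6]/[NH2:5]`, the product `[H]/N=C1\[C:7](O)([OH:8])[CH:2]1/[CH:6]=[N:5]/[H]`. We read the changes straight off the drawings. C7-C2 forms and closes a ring of three carbons. N5-H5 breaks, and O8-H5 forms. The reacting atoms H5, N5, C6, C2, C7 and O8 make a ring of six.

Now the reasoning. The forecaster pictured the lone pair on N5 pushing electron density through the carbon-carbon double bond onto C2, which would then attack the acid carbon C7. It reasoned that O8 would take on negative character during this attack and would be neutralized by accepting H5. The forecaster thought the acid carbon a weak electrophile, because the hydroxyl group was assumed to donate into the carbonyl group already. It reasoned that C2 would have to bend out of the conjugated system to reach C7, and that the conjugation would be given up on the way. The forecaster judged the hydrogen transfer awkward, since nitrogen and oxygen were thought to come close only while the small ring closes. All of these were expected to push the barrier up. The forecaster argued that the product would be a high-energy species and that the transition state should therefore look like it. For H5 it expected a position past the midpoint, with the bond to N5 stretched and the bond to O8 already short.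

We turn to the saddle point, and we begin with geometry. In the reactant the calculation gives an N5-H5 distance of 1.01 Å at the reactant end of the path. For the same bond it then gives an N5-H5 distance of 1.53 Å at the transition state; the forecast of 1.32 Å for N5-H5 is 0.21 Å shorter than the calculated value. On the oxygen side of the transfer we find an O8-H5 distance of 1.08 Å, and the forecast of 1.22 Å for O8-H5 is 0.14 Å longer than the calculated value and counts as a hit. For the carbon-carbon closure the calculation gives a C7-C2 distance of 2.01 Å, against a C7-C2 distance of 1.60 Å at the product end of the path.

Next we ask how the climb comes out. A word on conventions: what follows is electronic energy at ωB97M-V/def2-TZVP on geometries from B3LYP-D3(BJ)/def2-SVP in the gas phase wherever nothing else is named, with each barrier counted from the minimum at the reactant end of the path. The calculation gives a 76.2 kcal/mol barrier in electronic energy above the minimum at the reactant end of the path at ωB97M-V/def2-TZVP//B3LYP-D3(BJ)/def2-SVP in the gas phase. On the barrier: the blind forecast of 48.0 kcal/mol for the barrier in electronic energy above the minimum at the reactant end of the path at ωB97M-V/def2-TZVP//B3LYP-D3(BJ)/def2-SVP in the gas phase lies 28.2 kcal/mol under the calculated value. For the step as a whole we have a 52.3 kcal/mol reaction energy in electronic energy between the minima at the two ends of the path at ωB97M-V/def2-TZVP//B3LYP-D3(BJ)/def2-SVP in the gas phase.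

What remains is how far the bonds have come at the saddle point. Again a convention: by bond order is meant the Wiberg bond order in the IAO basis, by charge the IAO charge, at B3LYP-D3(BJ)/def2-SVP. For the hydrogen, N5-H5 stands at 82% of its change in bond order at the transition state, and O8-H5 stands at 81% of its change in bond order. For the ring closure, C7-C2 stands at 53% of its change in bond order. Over the set, on average the three forming and breaking bonds stand at 72% of their change in bond order. On the position of the saddle point: the blind forecast that the transition state would be late holds: the saddle point is late.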